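Notes to self on `C=[C:3](C/[CH:7]=[CH:9]\N)[CH:6]=O>>C=[C:3]1C[CH:7]1[CH:9](N)[CH:6]=O`. Start from the drawn reactant, `C=[C:3]([CH:6]=O)C/[CH:7]=[CH:9]\N`. C3 is an alkene carbon that carries an exocyclic-to-be methylene end, the aldehyde carbon C6, and a methylene link that leads on to C7. C7 and C9 are the two carbons of the second double bond, and C9 bears the amino group. In the product, `C=[C:3]1C[CH:7]1[CH:9](N)[CH:6]=O`, C3 and C7 sit with the linking methylene carbon in a three-membered ring, and the aldehyde group now hangs on C9, next to the amino group.

Reading off the bond changes: C3-C7 forms, C6-C9 forms, C3-C6 breaks, and C9-C7 drops to a single bond. So the aldehyde group migrates from C3 to C9 while the small ring closes. At the saddle point the reacting atoms C3, C6, C9 and C7 form a ring of four atoms.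

The saddle point and the minima on both sides were optimised at B3LYP-D3(BJ)/def2-SVP; each further level is a single point on those geometries. Questions for myself: how high is the climb for this step, and by how much does the number differ between these levels?

Convention before any energy: barriers are counted from the minimum at the reactant end of the path; unless something else is named they are given in electronic energy, in the gas phase, at B3LYP-D3(BJ)/def2-SVP.

Shifts come before the barriers. For the dispersion term alone, at B3LYP-D3(BJ)/def2-SVP, in electronic energy, the D3(BJ) dispersion term moves the barrier, counted from the minimum at the reactant end of the path, by 0.1 kcal/mol, which counts as about the same. Next level: set against B3LYP-D3(BJ)/def2-SVP, M06-2X/def2-TZVP//B3LYP-D3(BJ)/def2-SVP lowers the barrier, counted from the minimum at the reactant end of the path, by 2.9 kcal/mol, both in electronic energy in the gas phase. And the remaining one: set against B3LYP-D3(BJ)/def2-SVP, ωB97M-V/def2-TZVP//B3LYP-D3(BJ)/def2-SVP lowers the barrier, counted from the minimum at the reactant end of the path, by 1.6 kcal/mol, both in electronic energy in the gas phase.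

Now the barriers themselves, same order of levels. With the geometry's own level, the calculation gives a 79.3 kcal/mol barrier in electronic energy above the minimum at the reactant end of the path at B3LYP-D3(BJ)/def2-SVP in the gas phase. Leaving out the dispersion term, the step has a 79.5 kcal/mol barrier in electronic energy above the minimum at the reactant end of the path at B3LYP/def2-SVP//B3LYP-D3(BJ)/def2-SVP in the gas phase. The next single point yields a 76.5 kcal/mol barrier in electronic energy above the minimum at the reactant end of the path at M06-2X/def2-TZVP//B3LYP-D3(BJ)/def2-SVP in the gas phase. The final single point comes out as a 77.8 kcal/mol barrier in electronic energy above the minimum at the reactant end of the path at ωB97M-V/def2-TZVP//B3LYP-D3(BJ)/def2-SVP in the gas phase.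

What about the energy between the two ends of the path? The geometry's own level has a reaction energy of 26.9 kcal/mol in electronic energy between the minima at the two ends of the path at B3LYP-D3(BJ)/def2-SVP in the gas phase. With the dispersion term left out, the computed value is a reaction energy of 26.8 kcal/mol in electronic energy between the minima at the two ends of the path at B3LYP/def2-SVP//B3LYP-D3(BJ)/def2-SVP in the gas phase. Then comes a reaction energy of 21.4 kcal/mol in electronic energy between the minima at the two ends of the path at M06-2X/def2-TZVP//B3LYP-D3(BJ)/def2-SVP in the gas phase. To close the set, the product end stands at a reaction energy of 22.5 kcal/mol in electronic energy between the minima at the two ends of the path at ωB97M-V/def2-TZVP//B3LYP-D3(BJ)/def2-SVP in the gas phase.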